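`O=C1NCC[C:2](=[O:5])c2ccn(Cc3ccccc3)c21.[RuH2:6]<-1<-2(<-[P](C(C)C)(C(C)C)CC[NH:3]2CC[P]1(C(C)C)C(C)C)<-[C-]#[O+]`

On both sides of this step we keep the same pincer on Ru6, the same carbon monoxide on the metal, the lactam ring fused to the pyrrole, and the benzyl group on the pyrrole nitrogen. We write the step out on the board: `O=C1NCC[C:2](=[O:5])c2ccn(Cc3ccccc3)c21.[RuH2:6]<-1<-2(<-[P](C(C)C)(C(C)C)CC[NH:3]2CC[P]1(C(C)C)C(C)C)<-[C-]#[O+]>>O=C1NCC[C@@H:2]([O-:5])c2ccn(Cc3ccccc3)c21.[RuH+:6]<-1<-2(<-[C-]#[O+])<-[NH:3](CC[P]1(C(C)C)C(C)C)CC[P]2(C(C)C)C(C)C`

What happens here is the shift of a hydride from a pincer complex of ruthenium to a carbonyl group, as far as the ion pair. In the starting complex Ru6 carries carbon monoxide and an amine pincer with two diisopropylphosphino arms. OrbMol v2 (a neural network potential) supplied both energies and geometries. At the start the two drawn molecules make up one complex. On the metal side we see Ru6 holding H6 and a second hydride, with H3 on N3 of the pincer, and on the organic side we see C2 carrying O5 as a ketone. In the drawing C2-H6 forms, and Ru6-H6 breaks.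

The forecaster saw the drawing, the kind of step, the method and a note on the starting form, but no number. The forecaster judged that H6, sitting opposite a second hydride on Ru6, was unusually hydridic and easy to release, and that the phosphine arms and the amine kept the metal a good donor despite the withdrawing carbon monoxide. It expected H3 on N3 to hydrogen-bond to O5 as the ketone approached, stabilising the developing alkoxide charge throughout and holding the ion pair together afterwards. It judged the ketone only a moderate acceptor, reasoning that the electron-rich pyrrole ring had to give up its conjugation with C2 as that carbon pyramidalised, and it put the barrier slightly above that of a plain aryl ketone despite the mild pull of the lactam. It reasoned that separating charge in the gas phase cost energy, but that tight contact between the partners, the strong hydride left on the cation and the hold of H3 on the alkoxide kept the step only modestly uphill. The forecaster then expected a low barrier, with little beyond the hydride shift and the lost conjugation to pay for, and it placed the saddle somewhat late, with Ru6-H6 stretched and C2-H6 still long.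

OrbMol v2 imitates ωB97M-V/def2-TZVPD; a small network taught at that level on similar steps corrected its electronic energies. Zero-point energy is missing from the electronic energies, and a hydrogen moves in this step. The zero is the starting minimum, with gas-phase electronic energy. We locate a saddle point 15.4 kcal/mol above the start. One conformer and arrangement of the partners was followed, and a lower one may exist. The profile then gives 4.1 kcal/mol for the reverse step, and the second minimum sits 11.3 kcal/mol above the first. The forecast of 11.0 kcal/mol for the barrier ended up 4.4 kcal/mol too low. The guess of 6.0 kcal/mol for the end minus the start proved 5.3 kcal/mol too low.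

Where does H6 stand as it crosses? C2-H6 is 1.57 Å at the top of the barrier, and Ru6-H6 is 1.81 Å at the top of the barrier. The guess for C2-H6 at the saddle point, 1.60 Å, ended up 0.03 Å too long. The guess for Ru6-H6 in the transition state, 1.83 Å, turned out 0.02 Å too long. At the top of the barrier the angle Ru6-H6-C2 comes to 146°. What does O5 do meanwhile? O5···H3 is 2.19 Å at the top of the barrier, and at the top of the barrier N3-H3 measures 1.02 Å. The angle N3-H3-O5 measures 141° at the top of the barrier. O5-C2 measures 1.26 Å at the top of the barrier, and Ru6-N3 is 2.18 Å at the top of the barrier. How does the step finish? The step ends at an ion pair, in which O5 is held by H3 on N3. At the end H6 still bridges to Ru6, although the drawing gives no bond. No bond lengths are given for the start and the end, as too few were checked. Just this one step of the cycle was calculated.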